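In the reaction `Fc1c(F)c(F)c([C:8]([CH:4]=[C:7]=[O:1])=[O:10])c(F)c1F.C[C:5]#[CH:2]>>C[c:5]1[c:7](=[O:1])[cH:4][c:8](-c2c(F)c(F)c(F)c(F)c2F)[o:10][cH:2]1`, a pentafluorophenyl group sits on C8, the carbon that carries O10, and one hydrogen sits on C4, the carbon between C8 and the ketene carbon C7. In the alkyne, a methyl group sits on C5 and one hydrogen on C2. The step drawn here, read from left to right, is a [4+2] cycloaddition of an alpha-oxoketene with an alkyne to a 4H-pyran-4-one.

The alpha-oxoketene `[O:1]=[C:7]=[CH:4][C:8](=[O:10])c1c(F)c(F)c(F)c(F)c1F` links a ketone and a ketene through C4: O10 is double-bonded to C8, C4 is double-bonded to C7, and C7 is double-bonded to O1. Its five fluorine atoms all stand on the six-carbon ring of the pentafluorophenyl group. The atoms O10, C8, C4 and C7 make a chain of four, with O10 and C7 at its ends. Propyne, `[CH:2]#[C:5]C`, offers C5 and C2, joined by a triple bond; C2 is the terminal carbon and C5 the internal one.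

Two bonds form, and each joins an end of the chain to an alkyne carbon. O10-C2 forms between the ketone oxygen and the terminal carbon, and C7-C5 forms between the ketene carbon and the methyl-bearing carbon. Within the chain, O10-C8 drops to a single bond, C8-C4 rises to a double bond and C4-C7 drops to a single bond. C2-C5 drops to a double bond. O1-C7 is drawn as a double bond on both sides of the arrow.

The product `C[c:5]1[cH:2][o:10][c:8](-c2c(F)c(F)c(F)c(F)c2F)[cH:4][c:7]1=[O:1]` holds a new six-membered ring of C5, C7, C4, C8, O10 and C2, with O10 as its one oxygen. In it C7 bears O1 as a ring ketone, C5 bears the methyl group, C8 the pentafluorophenyl group, and C2 and C4 each one hydrogen.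

Gas phase, electronic energies, barriers from the separated molecules; the geometries come from B3LYP-D3(BJ)/def2-SVP. At M06-2X/def2-TZVP this step's barrier is 24.4 kcal/mol, at ωB97M-V/def2-TZVP 23.4 kcal/mol: a move by -1.0 kcal/mol. In its class, 47 steps computed alike, the same change comes to -0.8 kcal/mol in the median and to between -1.6 kcal/mol and -0.2 kcal/mol in eight of ten: this step lies inside that span. What to allow for on a next step of this class computed alike: 0.8 kcal/mol around the barrier at M06-2X/def2-TZVP with the class's median added, as in eight of ten or more of these steps. Held against this step: the sum, 23.6 kcal/mol, lies 0.2 kcal/mol from the barrier at ωB97M-V/def2-TZVP, 23.4 kcal/mol: inside the allowance.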